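`FC(F)(F)[C:5](=[NH:3])[O:6][CH2:1]/[CH:7]=[CH:8]\c1ccc(Cl)cc1`

Six atoms, N3, C5, O6, C1, C7 and C8, make up the ring in which the bonds change at the chair saddle point of the reaction `FC(F)(F)[C:5](=[NH:3])[O:6][CH2:1]/[CH:7]=[CH:8]\c1ccc(Cl)cc1>>FC(F)(F)[C:5]([NH:3][C@@H:8](c1ccc(Cl)cc1)[CH:7]=[CH2:1])=[O:6]`. The step drawn here, read from left to right, is a [3,3]-sigmatropic rearrangement of an allylic imidate to an amide (the Overman type). In the reactant `[NH:3]=[C:5]([O:6][CH2:1]/[CH:7]=[CH:8]\c1ccc(Cl)cc1)C(F)(F)F`, C5 carries a trifluoromethyl group and is joined to two heteroatoms: to N3, an imine nitrogen with one hydrogen, through a double bond, and to O6 through a single bond. O6 is bonded to C1, a methylene carbon, and C1 is bonded to C7. C7 and C8 are the two carbons of a carbon-carbon double bond, each with one hydrogen. C8 carries a para-chlorophenyl group, drawn cis to C1 across that double bond. The six reacting atoms are drawn here as an open chain with N3 and C8 at its ends. Those two ends are joined as N3-C8 forms, and O6-C1 breaks in the middle of the chain. In the same step, N3-C5 drops to a single bond and C5-O6 rises to a double bond. C7-C8 drops to a single bond and C1-C7 rises to a double bond. New in the product `[CH2:1]=[CH:7][C@@H:8]([NH:3][C:5](=[O:6])C(F)(F)F)c1ccc(Cl)cc1` are an amide group, whose N3 bears one hydrogen, and a stereocentre at C8, which bears N3, a hydrogen, the para-chlorophenyl group and a vinyl group ending in C1. Both barriers count from the reactant at its lowest located minimum, at B3LYP-D3(BJ)/def2-SVP in the gas phase, with geometries and harmonic frequencies of that level; in this class one molecule passes through the saddle point. Zero-point energy is what a molecule's vibrations keep at absolute zero; a barrier takes in its change from starting point to saddle point. A correction of -1.8 kcal/mol leads from this step's barrier of 33.4 kcal/mol in electronic energy to 31.6 kcal/mol with zero-point energy. 226 steps counted for the class: a median correction of -1.2 kcal/mol, four in five between -1.7 kcal/mol and -0.9 kcal/mol; this step's correction lies under that range. With 1.2 kcal/mol taken off, the electronic barrier met the barrier with zero-point energy within 0.5 kcal/mol in at least four of five counted steps; the same serves for a further step of the class. Applied here the rule yields 32.2 kcal/mol, the calculation 31.6 kcal/mol; that leaves 0.6 kcal/mol, which is outside the margin.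

How often such an estimate holds was counted on some computed cases of the class; for further cases it may hold less often.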